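`COc1ccc([N:3]2[CH2:4][C:9](C)(C)[C:5]2=O)cc1>>COc1ccc([N:3]=[C:5]=O)cc1.C[C:9](C)=[CH2:4]`

`C[C:9]1(C)[CH2:4][N:3](c2c(F)c(F)c(F)c(F)c2F)[C:5]1=O>>C[C:9](C)=[CH2:4].O=[C:5]=[N:3]c1c(F)c(F)c(F)c(F)c1F`

The two reactions drawn here belong to one class: read from left to right, each is a [2+2] cycloreversion of a beta-lactam to an alkene and an isocyanate.

The ring core stays the same in both reactions: the 4-methoxyphenyl member and the pentafluorophenyl member each start from a four-membered cyclic amide, a ring of one nitrogen and three carbons. Going round it, N3 is bonded to the methylene carbon C4, C4 to the quaternary carbon C9, C9 to the carbonyl carbon C5, and C5 back to N3. C9 carries two methyl groups, and C5 carries the carbonyl oxygen. Two ring bonds break, and they lie opposite each other: C9-C5 and C4-N3. No bond forms between atoms that were apart. Of the remaining ring bonds, C9-C4 rises to a double bond and N3-C5 rises to a double bond. The ring thus splits into two molecules. C4 and C9 leave as an alkene, with a methylene end at C4 and both methyl groups at C9, and this alkene is identical for the two members. N3 and C5 leave with the oxygen as an isocyanate.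

The one thing changed is the aryl group on N3. It sits directly on a reacting atom: N3 loses its bond to C4 and keeps its bond to the aryl group. In the 4-methoxyphenyl member that group is a benzene ring with a methoxy group on the carbon opposite the one bonded to N3. In the pentafluorophenyl member, fluorine stands on all five of the other ring carbons. The aryl group stays on N3 in the isocyanate, which gives 4-methoxyphenyl isocyanate in one case and pentafluorophenyl isocyanate in the other.

The geometries come from the gas phase for both media; electronic energy and the level B3LYP-D3(BJ)/def2-SVP apply to every barrier here; no lower barrier is named where the two lie within 1.0 kcal/mol; either member's barrier starts from the reactant at its lowest located minimum.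

For the 4-methoxyphenyl member the barrier in the gas phase is 55.3 kcal/mol, for the pentafluorophenyl member it is 52.5 kcal/mol; the gap is 2.8 kcal/mol, and the lower barrier is the pentafluorophenyl member's.

The 4-methoxyphenyl member comes to a barrier of 54.9 kcal/mol in a conductor-like polarizable continuum model of toluene, the pentafluorophenyl member to one of 52.0 kcal/mol: the pentafluorophenyl member has the lower barrier, by 2.9 kcal/mol.

The change from the gas phase to the conductor-like model of toluene moves the 4-methoxyphenyl member's barrier by -0.4 kcal/mol and the pentafluorophenyl member's by -0.5 kcal/mol; the pentafluorophenyl member's barrier less the 4-methoxyphenyl member's makes a gap of -2.8 kcal/mol before the change and of -2.9 kcal/mol after, a move of 0.1 kcal/mol.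

For the 41 pairs counted in this class, which 32 reactions make up, the same change of medium moves a barrier by 0.4 kcal/mol in the median and a pair's gap by 0.5 kcal/mol, sizes without sign; eight of ten gaps move by 0.7 kcal/mol or less; the order that is called in the gas phase, in 12 pairs, stands in the conductor-like model of toluene in 12, is turned round in none and is too close to call in none; the class's count takes in this pair too.

When a further pair of the class is taken up, the gap in the gas phase carries over to the conductor-like model of toluene as it is, within 0.7 kcal/mol in eight cases of ten; a barrier by itself moves by 0.4 kcal/mol in the median, no further than a gap (0.5 kcal/mol); none of these numbers says how accurate the continuum model is.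

With 0.1 kcal/mol, the move of this pair's gap lies within the allowance of 0.7 kcal/mol; the order of the two holds, with the pentafluorophenyl member the lower in the gas phase as in the conductor-like model of toluene.

How often such an estimate holds was counted on some computed cases of the class; for further cases it may hold less often.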